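In `C[CH2:1][OH:3].C[C:6](CC1OCCO1)=[O:5]>>C[CH:1]=[O:3].C[C@@H:6](CC1OCCO1)[OH:5]`, the left side has a methyl group on C1, and C1 also bears O3, H1 and a second hydrogen. H3 sits on O3, so this partner is an alcohol. The other partner is a ketone: C6 bears O5 through a double bond, a methyl group and a methylene group. That methylene group leads to a ring of five atoms, two of them oxygens. No metal or acid stands anywhere in the drawing. H1 goes from C1 to C6, and H3 goes from O3 to O5. Two bonds form, H1-C6 and H3-O5, and two break, H1-C1 and O3-H3. C1-O3 rises to a double bond and C6-O5 drops to a single bond.

As drawn, from left to right, this step is an uncatalysed transfer of two hydrogens from an alcohol to a carbonyl group.

The forecaster reasoned that both hydrogens would move in a single event through one saddle. It reasoned that H3 would have a short and soft path between two oxygens, while H1 would have a longer distance to cover between two carbons. The forecaster therefore expected O3-H3 to change before H1-C6. The forecaster thought that a shift of H1 from carbon to carbon would be intrinsically costly with no metal or cation to lower it. The forecaster expected the exchange to be close to balanced, and it concluded that the transition state should sit near the middle of the path.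

Now to the calculation. The level is B3LYP-D3(BJ)/def2-SVP in the gas phase, the energies are given in electronic energy and a barrier is counted from the complex of the two partners, unless something else is named. The bond orders are of Wiberg's kind, in the IAO basis and the charges are IAO charges. In the calculation, with H1 and H3 as the atoms to watch, once 26% of the stretch of the path in which the bonds change lies behind, the electronic energy at B3LYP-D3(BJ)/def2-SVP in the gas phase has come to 21.6 kcal/mol above the complex of the two partners; H1-C6 measures 1.65 Å (bond order 0.13), H3-O5 measures 1.46 Å (0.17), H1-C1 measures 1.12 Å (0.81), O3-H3 measures 0.99 Å (0.70).

Where does the transition state lie? The transition state comes at 47% of the stretch of the path in which the bonds change. The blind forecast that the transition state would be central holds: the four forming and breaking bonds have made 51% of their change in bond order at the transition state, on average: by that measure (under 40% early, over 60% late) it is central; where it lies on the way, in per cent of the stretch, is another measure.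

How high does that saddle stand? The calculation arrives at a barrier that comes to 37.8 kcal/mol above the complex of the two partners, in electronic energy at ωB97M-V/def2-TZVP//B3LYP-D3(BJ)/def2-SVP in the gas phase. The path itself has a barrier that comes to 33.3 kcal/mol above the complex of the two partners, in electronic energy at B3LYP-D3(BJ)/def2-SVP in the gas phase. The blind forecast of 45.0 kcal/mol for the barrier in electronic energy above the complex of the two partners at B3LYP-D3(BJ)/def2-SVP in the gas phase was 11.7 kcal/mol too high.

Do the bonds change together or one after the other? The blind forecast that the path would run in one stage holds: along the path the bonds change in one stage. On the sequence, the forecast that O3-H3 would change before H1-C6 along the path stays open: the calculation does not settle it. At the transition state, O3-H3 and H1-C6 are about equally far along.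

For H1 and H3 again, once 49% of the stretch of the path in which the bonds change lies behind, the electronic energy at B3LYP-D3(BJ)/def2-SVP in the gas phase has come to 33.1 kcal/mol above the complex of the two partners; H1-C6 measures 1.32 Å (bond order 0.49), H3-O5 measures 1.14 Å (0.50), H1-C1 measures 1.36 Å (0.43), O3-H3 measures 1.25 Å (0.37).

The path goes on beyond the point at 49% of that stretch: the energy there is still 28.9 kcal/mol above the minimum at the product end of the path. The calculation puts the step at a 4.2 kcal/mol reaction energy between the minima at the two ends of the path, in electronic energy at B3LYP-D3(BJ)/def2-SVP in the gas phase.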